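`N#C[C:4](N[CH2:1][CH:2](N)[CH3:7])=[O:5]`

Let us put the bonds on the board, one by one. C1-C4 forms, and so does O5-H7. C2-C1 breaks, and C7-H7 breaks as well. That makes four bonds to keep an eye on, two made and two lost.

Now the molecule itself. Our starting material is `N#C[C:4](N[CH2:1][CH:2](N)[CH3:7])=[O:5]`. C4 is the amide carbon; it carries the cyano group, the oxygen O5 and the amide nitrogen. That nitrogen is joined to the methylene carbon C1, which is joined to C2, the carbon bearing the amino group and the methyl carbon C7. H7 is one of the methyl hydrogens. On the product side we have two molecules, `N[CH:2]=[CH2:7]` and `N#C[C:4]1([OH:5])N[CH2:1]1`. In the ring product C1, C4 and the nitrogen between them make up a ring of three atoms, and O5 has become a hydroxyl oxygen holding the former H7. In the other fragment C2-C7 rises to a double bond, and in the ring fragment C4-O5 drops to a single bond.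

If we trace the reacting atoms around, C1, C4, O5, H7, C7, C2 and back to C1, we count a ring of six atoms at the transition state.

What do we want to know? Where on the path does the transition state lie? Do the carbon skeleton and the hydrogen move in company, or one after the other? And how high is the barrier?

Two conventions, so that we all speak the same language. For the bonds, by bond order is meant the Wiberg bond order in the IAO basis, by charge the IAO charge. For the energies, unless something else is named, an energy here is an electronic energy at B3LYP-D3(BJ)/def2-SVP in the gas phase, and a barrier is counted from the minimum at the reactant end of the path.

We walk from the reactant end. Let us stop in the middle region and look at the two carbon-carbon distances around C1, and at where H7 is held. The calculation gives us that at 49% of the stretch of the path in which the bonds change the electronic energy at B3LYP-D3(BJ)/def2-SVP in the gas phase is 79.7 kcal/mol above the minimum at the reactant end of the path, with C1-C4 at 1.92 Å (bond order 0.33), O5-H7 at 1.82 Å (0.07), C2-C1 at 2.39 Å (0.40), C7-H7 at 1.11 Å (0.86).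

The next thing to locate is the top. The calculation finds that the transition state lies at 67% of the stretch of the path in which the bonds change. For the height it gives a barrier of 82.6 kcal/mol in electronic energy above the minimum at the reactant end of the path at B3LYP-D3(BJ)/def2-SVP in the gas phase. Beside it we write the second evaluation on the same geometry, a barrier of 85.8 kcal/mol in electronic energy above the minimum at the reactant end of the path at ωB97M-V/def2-TZVP//B3LYP-D3(BJ)/def2-SVP in the gas phase.

Beyond the top, the atom to watch is H7, sitting between C7 and O5. We go close to the product end of the stretch and look at its two partners, and at what remains between C2 and C1. There the calculation finds that at 98% of the stretch of the path in which the bonds change the electronic energy at B3LYP-D3(BJ)/def2-SVP in the gas phase is 63.5 kcal/mol above the minimum at the reactant end of the path, with C1-C4 at 1.53 Å (bond order 0.89), O5-H7 at 1.01 Å (0.70), C2-C1 at 2.72 Å (0.02), C7-H7 at 1.69 Å (0.15).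

That leaves the question of sequence between skeleton and hydrogen. For the breaking carbon-carbon bond, along the path C2-C1 changes before C7-H7. For the closing ring, along the path O5-H7 lags behind C1-C4. And for the two bonds to the hydrogen itself, along the path C7-H7 and O5-H7 change together.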